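`CO[C:9](=O)[CH-:8][N+:1](C)(C)[CH2:6][C:5](F)=[CH2:2]`

C2-C8 forms and C6-N1 breaks in the step drawn, `CO[C:9](=O)[CH-:8][N+:1](C)(C)[CH2:6][C:5](F)=[CH2:2]>>CO[C:9](=O)[C@H:8]([CH2:2][C:5](F)=[CH2:6])[N:1](C)C`. The step drawn here, read from left to right, is a [2,3]-sigmatropic rearrangement of an allylic sulfonium or ammonium ylide.

What sits at the charged end of the reactant? This molecule is an ammonium ylide. N1 carries the formal positive charge and bears two methyl groups, the methylene carbon C6 and the carbanion carbon C8. C8 carries the formal negative charge and bears one hydrogen and the carbonyl carbon C9 of a methyl ester.

What sits at the other end? C6 is joined to C5, which bears a fluorine atom and is double-bonded to the terminal methylene carbon C2. Read along the connected atoms, the chain runs C8, N1, C6, C5, C2: five atoms, with the two carbons that are to be bonded at its ends. Neither the reactant nor the product holds a ring.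

What becomes of the double bond? C2-C5 drops to a single bond, and C5-C6 rises to a double bond. The fluorine atom stays on C5, and the three-carbon unit is now attached through C2.

What is new in the product? C8 now bears N1, C9, one hydrogen and the new bond to C2, and it is drawn as a stereocentre of one configuration. N1 is the nitrogen of a neutral dimethylamino group, C6 is a terminal methylene carbon, and both formal charges are gone.

The geometries come from B3LYP-D3(BJ)/def2-SVP; the barriers, electronic energies in the gas phase, count from the reactant at its lowest located minimum. Between B3LYP-D3(BJ)/def2-SVP and ωB97M-V/def2-TZVP this step's barrier moves by +6.4 kcal/mol: from 10.5 kcal/mol to 16.9 kcal/mol. For that change the class's median is +6.3 kcal/mol over 31 steps computed alike; eight of ten lie between +4.0 kcal/mol and +8.8 kcal/mol; this step lies inside that span. The barrier at B3LYP-D3(BJ)/def2-SVP with the class's median added came within 2.5 kcal/mol of the barrier at ωB97M-V/def2-TZVP in eight of ten or more of these steps: allow for as much on a next step of the class. For this step the sum is 16.8 kcal/mol and the barrier at ωB97M-V/def2-TZVP 16.9 kcal/mol: 0.1 kcal/mol apart, within the allowance; taken as it is, the barrier at B3LYP-D3(BJ)/def2-SVP misses that at ωB97M-V/def2-TZVP by 6.4 kcal/mol; this step is itself among the 31 steps counted.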